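As drawn in `N=[C:8]([CH3:7])[CH3:3].CC[CH:4]=[O:5]>>N=[C:8]=[CH2:3].CC[CH:4]([OH:5])[CH3:7]`, the imine carbon C8 of acetone imine carries a doubly bonded nitrogen with one hydrogen and two methyl groups, C3 and C7, and the carbonyl carbon C4 of propanal carries the oxygen O5, one hydrogen and an ethyl group. The steps classed with this one are steps that start from two molecules, taken from a public data set and computed anew; they share one pattern of bonds with it: a carbon-carbon bond forms, a hydrogen-oxygen bond forms, a carbon-carbon bond breaks, a carbon-hydrogen bond breaks, a carbon-carbon single bond becomes a double bond and a carbon-oxygen double bond becomes a single bond. Membership goes by the changing bonds and by which of them share an atom, not by what else the molecules bear; the largest member has 10 non-hydrogen atoms. Each methyl group on C8 has its own part in the step. The methyl group C7 passes from the imine carbon to the carbonyl carbon: the C7-C8 bond breaks and the C4-C7 bond forms. The methyl group C3 remains on C8 and gives up one of its three hydrogens, H3, to the carbonyl oxygen: the C3-H3 bond breaks and the O5-H3 bond forms. C3-C8 rises to a double bond, and C4-O5 drops to a single bond. At the saddle point the reacting atoms C3, H3, O5, C4, C7 and C8 form a ring of six atoms. One product is a ketenimine, in which C8 bears the methylene end C3 by a double bond. The other is a secondary alcohol, in which C4 bears a hydroxyl group and the methyl group C7. Counted from the separated molecules: electronic energies, gas phase, geometries from B3LYP-D3(BJ)/def2-SVP throughout. +1.7 kcal/mol: by so much this step's barrier moves from M06-2X/def2-TZVP, 94.5 kcal/mol, to ωB97M-V/def2-TZVP, 96.2 kcal/mol. That move has a median of +1.4 kcal/mol in its class (48 steps computed alike) and runs from +0.3 kcal/mol to +2.6 kcal/mol in eight of ten: this step lies inside that span. For a next step of this class computed alike, add the class's median to its barrier at M06-2X/def2-TZVP and allow 1.2 kcal/mol either way for the barrier at ωB97M-V/def2-TZVP: the sum lay that near in eight of ten or more of the steps counted. If nothing is added, this step's barrier at M06-2X/def2-TZVP is 1.7 kcal/mol off the one at ωB97M-V/def2-TZVP; adding the median gives 95.9 kcal/mol and leaves 0.3 kcal/mol: within the allowance. This step is one of the 48 steps counted.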